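Start with what sits on and next to the reacting atoms in this reaction: `C[C@:9]1(c2ccc(Br)cc2)[CH:4]=[CH:3][O:8]1>>C/[C:9](c1ccc(Br)cc1)=[CH:4]/[CH:3]=[O:8]`. C9 carries a methyl group and a para-bromophenyl ring, C4 and C3 carry one hydrogen each, and O8 carries nothing beyond its two ring neighbours.

The step drawn here, read from left to right, is a four-electron ring opening of a 2H-oxete.

The reactant is a four-membered ring of three carbons and one oxygen. Round the ring, C9 is bonded to O8, O8 to C3, C3 to C4 and C4 back to C9, with the double bond between C3 and C4. O8 therefore has two different neighbours: C3, a doubly bonded carbon, and C9, a saturated carbon. C9 has four different groups on it, so it is a stereocentre as drawn.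

All four ring bonds change. O8-C9 breaks, and the ring opens there. O8-C3 rises to a double bond. C4-C9 rises to a double bond. C3-C4 drops to a single bond. The methyl group and the aryl ring stay attached to C9, the hydrogens stay on C3 and C4, and the bromine stays para on the aryl ring.

The product is an open-chain unsaturated aldehyde. C3 now bears a carbonyl oxygen, O8, and is the aldehyde carbon, while C9, no longer a stereocentre, bears the methyl group and the aryl ring at one end of a new carbon-carbon double bond to C4. As drawn, that double bond has C3 on the same side as the aryl ring and across from the methyl group.

On geometries from B3LYP-D3(BJ)/def2-SVP throughout: electronic energies in the gas phase, with barriers from the reactant at its lowest located minimum. This step's barrier reads 21.4 kcal/mol at B3LYP-D3(BJ)/def2-SVP and 26.2 kcal/mol at ωB97M-V/def2-TZVP, a move by +4.8 kcal/mol. Over 206 steps of the class, computed alike, that change has a median of +3.3 kcal/mol; its middle eight tenths run from +2.5 kcal/mol to +4.7 kcal/mol: this step lies over the upper end of that span. Add the class's median to a barrier at B3LYP-D3(BJ)/def2-SVP: in eight of ten or more of these steps the sum lay within 1.4 kcal/mol of the barrier at ωB97M-V/def2-TZVP; on a next step of the class allow for as much. This step's own sum, 24.7 kcal/mol, misses its barrier at ωB97M-V/def2-TZVP by 1.5 kcal/mol: more than the allowance.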